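`FC(F)(F)[C:3]1=[C:6](c2cccnc2)[CH2:9][C:7](=[O:4])[CH2:2]1`

Two bonds have to break, C9-C7 and C2-C7, and what has to be made is extra bonding between atoms already joined, in C9-C6, C3-C2 and C7-O4: `FC(F)(F)[C:3]1=[C:6](c2cccnc2)[CH2:9][C:7](=[O:4])[CH2:2]1>>[O+:4]#[C-:7].FC(F)(F)[C:3]([C:6](c1cccnc1)=[CH2:9])=[CH2:2]`. The step drawn here, read from left to right, is a cheletropic loss of carbon monoxide from a cyclic ketone to a diene.

The starting material, `[O:4]=[C:7]1[CH2:9][C:6](c2cccnc2)=[C:3](C(F)(F)F)[CH2:2]1`, is a five-membered ring with a carbonyl group on one side and a carbon-carbon double bond across the ring from it. Going round the ring, C7 is the carbonyl carbon and carries O4. Its two ring neighbours, C9 and C2, are methylene carbons with nothing on them but hydrogen. C9 is joined to C6, C2 is joined to C3, and C6 and C3 share the ring double bond. C3 bears the trifluoromethyl group. C6 bears a pyridine ring, attached through a carbon that is separated from the ring nitrogen by one other carbon. Neither of these two groups has a bond that changes as drawn, and every carbon-hydrogen bond stays as it is.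

With C9-C7 and C2-C7 broken, C7 leaves with O4 as carbon monoxide, `[C-:7]#[O+:4]`, and the bond between them, a double bond in the ketone, is drawn as a triple bond, with the positive charge on O4 and the negative charge on C7. The other four ring carbons are left as an open chain, `[CH2:9]=[C:6]([C:3](=[CH2:2])C(F)(F)F)c1cccnc1`. C9-C6 rises to a double bond, C3-C2 rises to a double bond, and C6-C3 drops to a single bond. C9 and C2 are now the methylene ends of the diene.

Geometries from B3LYP-D3(BJ)/def2-SVP; on them electronic energies in the gas phase, barriers from the reactant at its lowest located minimum. +2.1 kcal/mol: by so much this step's barrier moves from M06-2X/def2-TZVP, 54.2 kcal/mol, to ωB97M-V/def2-TZVP, 56.3 kcal/mol. Over 378 steps of the class, computed alike, that change has a median of +2.4 kcal/mol; its middle eight tenths run from +2.0 kcal/mol to +2.7 kcal/mol: this step lies inside that span. Add the class's median to a barrier at M06-2X/def2-TZVP: in eight of ten or more of these steps the sum lay within 0.4 kcal/mol of the barrier at ωB97M-V/def2-TZVP; on a next step of the class allow for as much. Held against this step: the sum, 56.6 kcal/mol, lies 0.3 kcal/mol from the barrier at ωB97M-V/def2-TZVP, 56.3 kcal/mol: inside the allowance.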